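The reactant `CCn1[cH:2][cH:9]nc1` is a five-membered ring that holds two nitrogen atoms and three carbon atoms. One nitrogen carries an ethyl group, the other carries no substituent. C2 is the ring carbon bonded to the nitrogen that bears the ethyl group, and it has one hydrogen of its own. C9 is its neighbour in the ring, bonded to the unsubstituted nitrogen, and it carries H9. In the product `CCN1C=[N+]=[C-:9][CH2:2]1` the former H9 stands on C2, which has become a methylene carbon, while C9 is drawn with no hydrogen and a negative formal charge next to a positively charged nitrogen. Two bonds to hydrogen are therefore at stake: C9-H9 breaks and C2-H9 forms. The three atoms C2, C9 and H9 make up a three-membered ring at the transition state.

From the structures alone, the forecaster reasoned that the ring would give up its cyclic conjugation and that a divalent carbon would be left at C9. The step was therefore expected to cost a great deal of energy, and the transition state should then look like the product. The forecaster argued that C2 would have no empty orbital to offer to the incoming hydrogen. It reasoned that the old bond to H9 would have to stretch before the new one could begin, so the breaking was expected to run ahead of the forming. The forecaster pictured a bridged arrangement with the hydrogen over the carbon-carbon bond, and it expected a single passage through that arrangement with no intermediate.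

To follow the path, two conventions are needed. For the energies, energies are given in electronic energy at B3LYP-D3(BJ)/def2-SVP in the gas phase, unless something else is named, and a barrier is counted from the minimum at the reactant end of the path. For the bonds, the bond orders are of Wiberg's kind, in the IAO basis.

The place to look on the way up is H9 between its two carbon atoms: 27% into the stretch of the path in which the bonds change, the electronic energy at B3LYP-D3(BJ)/def2-SVP in the gas phase stands at 72.8 kcal/mol above the minimum at the reactant end of the path; C2-H9 is 1.48 Å long (bond order 0.21), C9-H9 is 1.22 Å long (0.71). The next thing to look for is the top of the profile, and the calculation finds that the transition state lies at 53% of the stretch of the path in which the bonds change. The climb to that point comes out as a barrier of 82.6 kcal/mol in electronic energy above the minimum at the reactant end of the path at B3LYP-D3(BJ)/def2-SVP in the gas phase. With the energy taken again on the same geometries, the calculation gives a barrier of 78.4 kcal/mol in electronic energy above the minimum at the reactant end of the path at ωB97M-V/def2-TZVP//B3LYP-D3(BJ)/def2-SVP in the gas phase. On the height, the blind forecast of 75.0 kcal/mol for the barrier in electronic energy above the minimum at the reactant end of the path at B3LYP-D3(BJ)/def2-SVP in the gas phase came out 7.6 kcal/mol too low.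

Beyond the top, the same two distances from H9 are the ones to watch, now with the hydrogen on the side of C2: 76% into the stretch of the path in which the bonds change, the electronic energy at B3LYP-D3(BJ)/def2-SVP in the gas phase stands at 79.3 kcal/mol above the minimum at the reactant end of the path; C2-H9 is 1.15 Å long (bond order 0.76), C9-H9 is 1.66 Å long (0.15).

How do the two bonds to H9 share out the path? The calculation finds that C9-H9 reaches half of its change at 44% of the stretch of the path in which the bonds change, and that C2-H9 reaches half of its change at 47% of that stretch. On the sequence, the blind forecast that C9-H9 would change before C2-H9 along the path stays open: the calculation does not settle it. On the place of the saddle point, the forecast that the transition state would be late holds: judged by how far the bond changes have come, the transition state is late. On the form of the profile, the forecast that the path would run in one stage holds: the path runs in one stage.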